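Bonds to account for in `O=[N+]([O-])c1ccc([C@@:2]2(C(F)(F)F)[CH2:9][C:8](=O)[O:1]2)cc1>>O=[C:8]=[O:1].O=[N+]([O-])c1ccc([C:2](C(F)(F)F)=[CH2:9])cc1`: C9-C8 breaks and C2-O1 breaks, on opposite sides of the ring, and one molecule comes apart into two.

The starting material is a four-membered cyclic ester. Its ring holds three carbons and one oxygen. Going through the atoms for later: O1 is the ring oxygen, and C8 is the carbonyl carbon, with its second oxygen outside the ring. C9 is a methylene carbon with two hydrogens and no other substituent, sitting next to the carbonyl. C2 has no hydrogen and is the stereocentre of the reactant. It carries two groups outside the ring: a trifluoromethyl group and a phenyl ring with a nitro group para to the point of attachment.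

Now the changes at the atoms that stay bonded to each other. O1-C8 rises to a double bond, and C8 leaves as carbon dioxide, a carbon with two double bonds to oxygen and nothing else on it. C9-C2 rises to a double bond, and that bond is the new alkene. It has a bare methylene end at C9, while C2 now bears three substituents in a flat arrangement and is a stereocentre no longer.

The numbers of 33 reactions of our own computing, each, as drawn, a loss of carbon dioxide from a beta-lactone ([2+2] cycloreversion to an alkene), stand together on a card (a summary in numbers, counted over reactions of one class) of this reaction's class; these reactions all start from a 4,4-disubstituted, 3-substituted, 4-substituted or 3,3,4-trisubstituted beta-lactone. The level is ωB97M-V/def2-TZVP//B3LYP-D3(BJ)/def2-SVP in the gas phase, the energies are electronic, and a barrier counts from the minimum at the reactant end of the path. The barriers on the card centre on a median of 41.7 kcal/mol and, for eight of ten, stay between 34.9 kcal/mol and 47.1 kcal/mol. As an estimate for a member left out, the median of the others has a mean absolute error of 3.9 kcal/mol; for 21% of the members it lies within two kcal/mol. For this reaction the estimate, the median of the other members, is 41.4 kcal/mol. Computed for this reaction itself, the barrier is 47.5 kcal/mol. That lies over the upper end of the span of the card's middle eight tenths. The estimate stands 6.1 kcal/mol too low, which is larger than the 3.9 kcal/mol that the card errs by on the mean. At the saddle point, the card has C9-C8 between 1.68 Å and 1.75 Å in eight of ten reactions and estimates 1.73 Å; calculated: 1.75 Å; the card has C2-O1 between 2.19 Å and 2.30 Å in eight of ten reactions and estimates 2.23 Å; calculated: 2.20 Å.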